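`N#CC[C:5]1=[C:9](C(F)(F)F)[C@@H:2]2CC[C@H:1]1[C:4]2=[O:3]`

A trifluoromethyl group sits on C9 and a cyanomethyl group on C5 in the bicyclic ketone `N#CC[C:5]1=[C:9](C(F)(F)F)[C@@H:2]2CC[C@H:1]1[C:4]2=[O:3]`, and these two carbons share the one carbon-carbon double bond of the molecule. The cyanomethyl group is attached to C5 through its methylene carbon, which carries the cyano group. C1 and C2 are the two bridgehead carbons, and each of them carries one hydrogen. C1 has C5 as its neighbour, and C2 has C9. Three links run between the bridgeheads: C4 alone, the carbonyl carbon with O3 on it; the pair C5 and C9; and an unsubstituted pair of methylene carbons. The molecule holds a six-membered ring made of C1, C5, C9, C2 and these two methylene carbons, and C4 spans that ring. The products are the diene `N#CC[C:5]1=[CH:1]CC[CH:2]=[C:9]1C(F)(F)F` and carbon monoxide `[C-:4]#[O+:3]`.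

As drawn, from left to right, this step is a cheletropic loss of carbon monoxide from a cyclic ketone to a diene.

Reading the labels across the arrow, C4 leaves with O3 and takes no other atom with it. Two bonds break in this one step, C2-C4 and C1-C4, and no new bond forms between atoms that were apart. C2-C9 rises to a double bond, C5-C1 rises to a double bond, and C9-C5 drops to a single bond. The one double bond of the ketone thus gives way to two double bonds, with C9-C5 as the link between them. C4-O3 is drawn double in the ketone and triple in carbon monoxide, where C4 carries a formal negative charge and O3 a formal positive charge. The six-membered ring stays in the diene, and its two methylene carbons still link C1 and C2. The cyanomethyl group stays on C5 and the trifluoromethyl group on C9, so both groups sit on the two inner carbons of the diene, while C1 and C2 at its ends each carry one hydrogen. The two bonds that break differ as drawn: C1-C4 ends at the carbon next to C5 with its cyanomethyl group, and C2-C4 ends at the carbon next to C9 with its trifluoromethyl group.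

At B3LYP-D3(BJ)/def2-SVP in the gas phase: electronic energies, counted from the minimum at the reactant end of the path; a bond's progress is the share made of its change in Wiberg bond order between the path's two ends. The barrier comes to 33.2 kcal/mol, the reaction energy to +4.6 kcal/mol. The saddle point has C2-C4 at 2.05 Å (bond order 0.42) and C1-C4 at 2.13 Å (bond order 0.38).

The 333 steps of its class, computed alike, have a median of 58% for how far the two breaking bonds have come at the saddle point, and eight of ten lie between 56% and 60%; here it is 56% on the mean: this step lies at the lower edge of that span, within a point of its end. These steps split at their median reaction energy, +28.4 kcal/mol: the less uphill half has its saddle points at a median of 57%, the other half at 58%: within a point of each other: in this class the two halves do not part; this step is of the less uphill half. Three classes, computed alike and ordered by their median reaction energies, each with that median and, behind it, the median of how far the bonds have come at its saddle points: 45 steps of the kind an addition of a singlet carbene to an alkyne (a cyclopropene forms): -66.8 kcal/mol, 26%; 43 steps of the kind a retro-Diels-Alder loss of an alkene from a bicyclooctadiene to an arene: -10.3 kcal/mol, 50%; this step's own class, 333 steps: +28.4 kcal/mol, 58%. Within 2 points of the median of this step's class: there lie eight of ten or more of its steps, and so much a next step of the class has to allow for.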